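For `COC(=O)[N-:6][N+:9](C)=[CH2:8].N#CC[C:2]#[CH:3]>>COC(=O)[N:6]1[N:9](C)[CH2:8][C:2](CC#N)=[CH:3]1`, the bonds to make are C8-C2 and N6-C3, and no atom comes off either partner. As drawn, from left to right, this step is a 1,3-dipolar cycloaddition of an azomethine imine to an alkyne. The azomethine imine on the left is a chain of three atoms, N6, N9 and C8. N6 carries the negative charge and a methoxycarbonyl group. N9 carries the positive charge and a methyl group, and it is double-bonded to C8, a methylene end. The partner on the right is an alkyne with a cyano group at its far end: C3 is the alkyne end and carries one hydrogen, while C2 carries a cyanomethyl group. On the product side, the two molecules have become one neutral molecule with a five-membered ring made of N6, N9, C8, C2 and C3. C8-C2 is a new bond, joining the methylene carbon to the alkyne carbon that bears the cyanomethyl group. N6-C3 closes the ring, which places the nitrogen with the methoxycarbonyl group on the alkyne end. C8-N9 drops to a single bond, and the formal charges on N6 and N9 are gone. C2-C3, a triple bond in the alkyne, is a double bond in the ring. A reaction energy is the difference between the separate, relaxed molecules of the two sides; the energies are electronic, in the gas phase; the geometries come from B3LYP-D3(BJ)/def2-SVP and stay the same at both levels. This step's reaction energy is -71.4 kcal/mol at B3LYP-D3(BJ)/def2-SVP and -69.9 kcal/mol at ωB97M-V/def2-TZVP; that is a shift of +1.5 kcal/mol. Over 137 counted steps of this class, the same change of level shifts the reaction energy by +1.7 kcal/mol in the median, by +0.7 kcal/mol to +2.8 kcal/mol in eight of ten; among those counted, this step lies inside that span. For a further step in this class, add 1.7 kcal/mol to its reaction energy at B3LYP-D3(BJ)/def2-SVP to estimate the one at ωB97M-V/def2-TZVP, allowing 1.1 kcal/mol (how far that span reaches from its median); what the margin covers is the shift's spread among the counted steps, not the error of either level. For this step the rule yields -71.4 kcal/mol plus 1.7 kcal/mol, that is -69.7 kcal/mol; the value computed at ωB97M-V/def2-TZVP is -69.9 kcal/mol; the difference, 0.2 kcal/mol, is inside the margin.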